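`C=C/[CH:5]=[N+:3](/C)[O-:9].FC[C:6]#[CH:4]`

C5 of `C=C/[CH:5]=[N+:3](/C)[O-:9]` carries a vinyl group and a double bond to N3, and N3 bears a methyl group and O9, the oxygen with the negative charge. The partner is `FC[C:6]#[CH:4]` in the fluoro member and `FC(F)(F)C[C:6]#[CH:4]` in the trifluoromethyl member. In each alkyne C4 is the terminal carbon, and C6 carries a methylene group. The fluoro member runs as `C=C/[CH:5]=[N+:3](/C)[O-:9].FC[C:6]#[CH:4]>>C=C[C@@H:5]1[N:3](C)[O:9][CH:4]=[C:6]1CF`. The new bonds are C5-C6 and O9-C4, C5-N3 drops to a single bond, and the triple bond C6-C4 becomes a double bond. The product holds a ring of five atoms.

The one change stands off the reacting atoms. In the fluoro member the fluorine sits on the methylene attached to C6, and in the trifluoromethyl member that methylene carries a trifluoromethyl group instead.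

How much should that change matter? The forecaster reasoned that neither group could conjugate with the alkyne and that each would pull electron density from C6 and C4. The fluorine should pull from close by, and the trifluoromethyl group should pull harder from a carbon further out. The forecaster concluded that the net pull at the alkyne would be of like size. The trifluoromethyl-bearing methylene would also take up more room beside C5, and that should add a slight penalty for the trifluoromethyl member. The forecaster expected the two barriers to be essentially equal, with the fluoro member perhaps slightly below.

Unless something else is named, barriers are counted from the separated molecules and given in electronic energy, in the gas phase, at ωB97M-V/def2-TZVP//B3LYP-D3(BJ)/def2-SVP. The blind forecast that the two barriers would come out about the same does not hold: the barrier in electronic energy above the separated molecules at ωB97M-V/def2-TZVP//B3LYP-D3(BJ)/def2-SVP in the gas phase for the trifluoromethyl member, 12.8 kcal/mol, is higher than that for the fluoro member, 11.1 kcal/mol. On the size of the separation, the blind forecast of 0.4 kcal/mol for the gap between the two barriers in electronic energy above the separated molecules at ωB97M-V/def2-TZVP//B3LYP-D3(BJ)/def2-SVP in the gas phase came out 1.3 kcal/mol too small.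

Going from the fluoro member to the trifluoromethyl member, the barrier in electronic energy above the separated molecules at ωB97M-V/def2-TZVP//B3LYP-D3(BJ)/def2-SVP in the gas phase of the trifluoromethyl member lies 1.7 kcal/mol above that of the fluoro member.

What do the two transition states look like? The substituent stands next to C6, and the new bond at C6 is C5-C6. C5-C6 at the transition state of the fluoro member, 2.23 Å, is shorter than that bond at the transition state of the trifluoromethyl member, 2.27 Å. Both new bonds can then be read for each member in turn. The fluoro member has lengths of 2.23 Å for C5-C6 and 1.98 Å for O9-C4 at the transition state of the fluoro member. The trifluoromethyl member has lengths of 2.27 Å for C5-C6 and 1.97 Å for O9-C4 at the transition state of the trifluoromethyl member.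

The charges and the progress of the bonds come next, and the charges are IAO charges and the bond orders are of Wiberg's kind, in the IAO basis, at B3LYP-D3(BJ)/def2-SVP. The two members are about the same in the O9-C4 distance, the charge on C5, the charge on O9, the charge on C6 and the charge on C4, all at the transition state.

How evenly do the two new bonds grow within each member? At the transition state of the fluoro member, O9-C4 and C5-C6 are about equally far along, and O9-C4 and C5-C6 are about equally far along at the transition state of the trifluoromethyl member.

Where on the path does the saddle point stand? The transition state is early in both members.

Where does the step end? The reaction energy in electronic energy between the separate, relaxed molecules of the two sides at ωB97M-V/def2-TZVP//B3LYP-D3(BJ)/def2-SVP in the gas phase for the fluoro member, -48.3 kcal/mol, and that for the trifluoromethyl member, -47.3 kcal/mol, are about the same.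

A second pair of barriers closes the comparison: the barrier in electronic energy above the separated molecules at B3LYP-D3(BJ)/def2-SVP in the gas phase for the trifluoromethyl member, 8.2 kcal/mol, is higher than that for the fluoro member, 6.9 kcal/mol.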